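`C[C:3](/[C:4](O)=[C:5](\C)N)=[CH:6]/N`

Four carbons stand in a row, in the order C6, C3, C4, C5, and each carries something besides the chain: C6 a hydrogen and an amino group, C3 a methyl group, C4 a hydroxyl group, C5 a methyl group and an amino group. The step as drawn is `C[C:3](/[C:4](O)=[C:5](\C)N)=[CH:6]/N>>C[C:3]1=[C:4](O)[C@:5](C)(N)[C@@H:6]1N`.

What changes between the two ends? The open chain has its double bonds between C3 and C6 and between C4 and C5, with a single bond between C3 and C4. The two end carbons of that row meet: C5-C6 forms, and it is the one new bond. C4-C5 drops to a single bond. C3-C6 drops to a single bond as well. C4-C3 rises to a double bond. No bond breaks. The product holds a ring of four carbons, and the hydroxyl group stays on C4, now on the double bond of that ring. At the saddle point, the reacting atoms form a ring of four atoms.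

Where does the saddle point lie, and how high is it? The saddle point and the minima on both sides were optimised at B3LYP-D3(BJ)/def2-SVP, and three other levels are single points on those structures. The level is B3LYP-D3(BJ)/def2-SVP in the gas phase and the energies are given in electronic energy, unless something else is named; a barrier is counted from the minimum at the reactant end of the path. For this ring closure the calculation gives a barrier in electronic energy above the minimum at the reactant end of the path at B3LYP-D3(BJ)/def2-SVP in the gas phase that comes to 42.0 kcal/mol.

What do the single points give for the barrier? The first keeps the basis set of the optimisation and comes to a barrier in electronic energy above the minimum at the reactant end of the path at B3LYP/def2-SVP//B3LYP-D3(BJ)/def2-SVP in the gas phase that comes to 42.5 kcal/mol. With another functional and another basis set, the ring closure has a barrier in electronic energy above the minimum at the reactant end of the path at M06-2X/def2-TZVP//B3LYP-D3(BJ)/def2-SVP in the gas phase that comes to 46.0 kcal/mol. Keeping that basis set and changing the functional once again, the calculation on the same geometries yields a barrier in electronic energy above the minimum at the reactant end of the path at ωB97M-V/def2-TZVP//B3LYP-D3(BJ)/def2-SVP in the gas phase that comes to 44.5 kcal/mol.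

How far apart do the open chain and the ring lie at each level? At the level of the optimisation, the two are separated by a 12.9 kcal/mol reaction energy in electronic energy between the minima at the two ends of the path at B3LYP-D3(BJ)/def2-SVP in the gas phase. The first single point brings a 12.4 kcal/mol reaction energy in electronic energy between the minima at the two ends of the path at B3LYP/def2-SVP//B3LYP-D3(BJ)/def2-SVP in the gas phase. The next two bring an 11.8 kcal/mol reaction energy in electronic energy between the minima at the two ends of the path at M06-2X/def2-TZVP//B3LYP-D3(BJ)/def2-SVP in the gas phase and a 9.0 kcal/mol reaction energy in electronic energy between the minima at the two ends of the path at ωB97M-V/def2-TZVP//B3LYP-D3(BJ)/def2-SVP in the gas phase.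

What remains is the distance of each barrier from the one at the level of the optimisation. Taking the single points in the same order, set against B3LYP-D3(BJ)/def2-SVP, B3LYP/def2-SVP//B3LYP-D3(BJ)/def2-SVP moves the barrier, counted from the minimum at the reactant end of the path, by 0.5 kcal/mol, which counts as about the same, both in electronic energy in the gas phase. For the second single point, set against B3LYP-D3(BJ)/def2-SVP, M06-2X/def2-TZVP//B3LYP-D3(BJ)/def2-SVP raises the barrier, counted from the minimum at the reactant end of the path, by 4.0 kcal/mol, both in electronic energy in the gas phase. And for the third, set against B3LYP-D3(BJ)/def2-SVP, ωB97M-V/def2-TZVP//B3LYP-D3(BJ)/def2-SVP raises the barrier, counted from the minimum at the reactant end of the path, by 2.5 kcal/mol, both in electronic energy in the gas phase.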